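The step is drawn here: `[Pd+:4]([c:3]1nn(C)c2c1C(c1ccccc1)=NCC(=O)N2)(<-[P:5](C(C)(C)C)(C(C)(C)C)C(C)(C)C)<-[OH:2][B-:6](O)(O)[c:1]1cccs1>>[Pd:4](<-[P:5](C(C)(C)C)(C(C)(C)C)C(C)(C)C)([c:3]1c2C(=NCC(=O)Nc2n(C)n1)c1ccccc1)([c:1]1sccc1)<-[OH:2][B:6](O)O` Starting at the phenyl group, the drawing leads through an imine carbon of a diazepinone ring, fused to a pyrazole ring with a methyl group on nitrogen, and arrives at the pyrazole carbon C3, bonded to the cationic Pd4. Pd4 carries tri-tert-butylphosphine through P5. The hydroxyl oxygen O2 gives both electrons to Pd4 and belongs to the borate centre B6, which also holds further hydroxyl groups and a thienyl ring. At the start C1 is bound to B6 and already reaches the fourth site on Pd4. The step is an aryl transfer from boron to palladium (a transmetalation). C1 leaves B6 for Pd4. The neural network potential OrbMol v2 yielded both geometries and energies.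

The forecaster read palladium as a cationic, square-planar centre with the phosphine opposite C1 and O2 opposite C3. As C1 already touched the metal, it judged that the electron-rich thienyl ring was pre-organised and that much of the cost of bringing it in had been paid, leaving only a shift from a pi-type contact to a true sigma bond while the ring of Pd4, O2, B6 and C1 tightened and then opened. The tetrahedral boron looked like a good donor, its carbon-boron bond already polarised towards C1 and pulled on by the cationic metal, and this pointed to a low barrier with little motion of the heavy groups beyond boron flattening towards trigonal geometry. For the end of the step it pictured neutral, planar boric acid held weakly through O2, with the charge separation gone and a strong metal-carbon bond formed, which favoured the product. It set against this gain the weak hold on boric acid and the placing of C1 opposite the strongly donating phosphine, and it still committed to a clearly downhill step. From an exothermic step with a low barrier it inferred an early-to-middle saddle point, with the forming bond almost complete and the breaking bond only moderately stretched.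

Gas-phase electronic energy is meant, counted from the first minimum. The path climbs to a saddle point 6.0 kcal/mol above the start. The path began from one initial conformer. The guess for the barrier, 8.0 kcal/mol, turned out 2.0 kcal/mol too high. The second minimum sits 6.5 kcal/mol below the first, which leaves 12.5 kcal/mol for the reverse step. On the end minus the start the forecaster named -13.0 kcal/mol, which is 6.5 kcal/mol too low. The potential was trained to match ωB97M-V in def2-TZVPD.

Turning from energies to geometry, the bonds at the transferring carbon come first. Pd4-C1 passes from 2.36 Å in the starting form to 2.14 Å at the top of the barrier and to 2.03 Å in the final form. For the forming bond at the transition state the forecast was 2.20 Å, 0.06 Å too long. In the starting form C1-B6 is 1.64 Å, at the top of the barrier 1.92 Å. The guess for the breaking bond at the transition state, 1.85 Å, ended up 0.07 Å too short. At the top of the barrier the four atoms on Pd4 pair off, C1 across from P5 and O2 across from C3. The angle P5-Pd4-C1 goes from 167° at the top of the barrier to 165° in the final form. Pd4-C3 keeps the value 1.97 Å from start to end. B6-O2 measures 1.47 Å at the top of the barrier, against 1.53 Å in the starting form and 1.39 Å in the final form, and at the top of the barrier the total of the angles between the oxygens at B6 comes to 340°; it is 331° in the starting form and 360° in the final form. Only this step of the coupling was computed, starting from the bound boronate.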